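`CC(C)[S@:8](=[O:3])[S:7][CH2:2]c1ccc(C#N)cc1`

Before anything else, look at what sits around the reacting atoms. C2 is a benzylic carbon: it carries H2, an aryl ring with a cyano group in the para position, and S7. S7 is joined to S8, and S8 bears an isopropyl group and the doubly bonded oxygen O3. Here is the reaction as drawn: `CC(C)[S@:8](=[O:3])[S:7][CH2:2]c1ccc(C#N)cc1>>CC(C)[S:8][OH:3].N#Cc1ccc([CH:2]=[S:7])cc1`. As drawn, from left to right, this step is a syn elimination of a thiosulfinate over five centres, giving a thiocarbonyl compound and a sulfenic acid.

So what has to change? H2 moves from C2 to O3, so H2-O3 forms and H2-C2 breaks. S7-S8 breaks as well, and one molecule becomes two. C2-S7 rises to a double bond, and S8-O3 drops to a single bond. Now count the atoms taking part: H2, C2, S7, S8 and O3 make a ring of five at the transition state.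

How high should the barrier be? The forecaster reasoned that the sulfur-sulfur bond was weak and easy to break. It thought the cyano-bearing ring would stabilise negative charge building at C2. Both points should trim the barrier somewhat. And the energy of the whole step? The forecaster expected it to be clearly uphill, since one molecule was to become two. It reasoned that two sigma bonds would be lost, with only a weak carbon-sulfur pi bond and a weak oxygen-hydrogen bond gained in return.

Now you can turn to the calculation. What follows is electronic energy at ωB97M-V/def2-TZVP on geometries from B3LYP-D3(BJ)/def2-SVP in the gas phase, with each barrier counted from the reactant at its lowest located minimum, wherever nothing else is named. For this step the calculation gives a 25.2 kcal/mol barrier above the reactant at its lowest located minimum, in electronic energy at ωB97M-V/def2-TZVP//B3LYP-D3(BJ)/def2-SVP in the gas phase. The blind forecast of 28.0 kcal/mol for the barrier in electronic energy above the reactant at its lowest located minimum at ωB97M-V/def2-TZVP//B3LYP-D3(BJ)/def2-SVP in the gas phase was 2.8 kcal/mol too high.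

Where does the count begin? Start it at the path's own end and you have a 23.7 kcal/mol barrier above the minimum at the reactant end of the path, in electronic energy at ωB97M-V/def2-TZVP//B3LYP-D3(BJ)/def2-SVP in the gas phase.

What happens if you hold the geometries fixed and change the level? With the saddle point and the minima on both sides kept as optimised at B3LYP-D3(BJ)/def2-SVP, the barrier in electronic energy above the reactant at its lowest located minimum in the gas phase comes to 14.7 kcal/mol at B3LYP-D3(BJ)/def2-SVP, 19.8 kcal/mol at M06-2X/6-31G(d), 22.8 kcal/mol at M06-2X/def2-TZVP, 25.7 kcal/mol at ωB97X-D/def2-TZVP and 25.2 kcal/mol at ωB97M-V/def2-TZVP. And how far does each level shift the count from the one that supplied the geometries? Set against B3LYP-D3(BJ)/def2-SVP, M06-2X/6-31G(d)//B3LYP-D3(BJ)/def2-SVP raises the barrier, counted from the reactant at its lowest located minimum, by 5.1 kcal/mol; both barriers are in electronic energy in the gas phase. Then, set against B3LYP-D3(BJ)/def2-SVP, M06-2X/def2-TZVP//B3LYP-D3(BJ)/def2-SVP raises the barrier, counted from the reactant at its lowest located minimum, by 8.1 kcal/mol; both barriers are in electronic energy in the gas phase. And set against B3LYP-D3(BJ)/def2-SVP, ωB97X-D/def2-TZVP//B3LYP-D3(BJ)/def2-SVP raises the barrier, counted from the reactant at its lowest located minimum, by 11.0 kcal/mol; both barriers are in electronic energy in the gas phase.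

Where does the step lead? The path ends with a reaction energy that comes to 16.4 kcal/mol between the minima at the two ends of the path, in electronic energy at ωB97M-V/def2-TZVP//B3LYP-D3(BJ)/def2-SVP in the gas phase. The geometry's own level gives a reaction energy that comes to 5.8 kcal/mol between the minima at the two ends of the path, in electronic energy at B3LYP-D3(BJ)/def2-SVP in the gas phase. The calculation also has a reaction energy that comes to 21.4 kcal/mol between the separate, relaxed molecules of the two sides, in electronic energy at ωB97M-V/def2-TZVP//B3LYP-D3(BJ)/def2-SVP in the gas phase. The blind forecast of 16.0 kcal/mol for the reaction energy in electronic energy between the separate, relaxed molecules of the two sides at ωB97M-V/def2-TZVP//B3LYP-D3(BJ)/def2-SVP in the gas phase was 5.4 kcal/mol too low.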